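`CC(=O)/[CH:1]=[N+:7](/C)[O-:8].CC(=O)OCC[C:5]#[CH:4]`

C1 of the nitrone `CC(=O)/[CH:1]=[N+:7](/C)[O-:8]` carries an acetyl group and one hydrogen and stands in a double bond to N7. N7 bears a methyl group and a formal positive charge, and its neighbour O8 bears the formal negative charge. In the alkyne `CC(=O)OCC[C:5]#[CH:4]`, the triple bond joins the terminal carbon C4, which has a hydrogen, to C5, which has a chain of two methylene groups leading to an ester group. Three atoms of the nitrone, C1, N7 and O8, meet the two alkyne carbons, and two new bonds form.

The alkyne can meet the nitrone in two orientations. On the substituted carbon at carbon path, drawn as `CC(=O)/[CH:1]=[N+:7](/C)[O-:8].CC(=O)OCC[C:5]#[CH:4]>>CC(=O)OCC[C:5]1=[CH:4][O:8][N:7](C)[C@H:1]1C(C)=O`, C1-C5 forms and O8-C4 forms. The ring of the product `CC(=O)OCC[C:5]1=[CH:4][O:8][N:7](C)[C@H:1]1C(C)=O` runs through C1, C5, C4, O8 and N7: the chain stands on C5 beside C1, and C4 with its hydrogen is bound to O8. On the substituted carbon at oxygen path, drawn as `CC(=O)/[CH:1]=[N+:7](/C)[O-:8].CC(=O)OCC[C:5]#[CH:4]>>CC(=O)OCC[C:5]1=[CH:4][C@H:1](C(C)=O)[N:7](C)[O:8]1`, C1-C4 forms and O8-C5 forms. Its product `CC(=O)OCC[C:5]1=[CH:4][C@H:1](C(C)=O)[N:7](C)[O:8]1` has the ring C1, C4, C5, O8, N7: C4 with its hydrogen stands beside C1, and the chain stands on C5 beside O8. In both products C1-N7 drops to a single bond and the triple bond between C4 and C5 is left as a double bond.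

The forecaster reasoned that the acetyl group on C1 would lower the energy of the empty orbital of the nitrone and concentrate it on C1. The forecaster thought that the chain on C5 would raise the filled orbital of the alkyne and that the larger lobe of that orbital would sit on C4. The best orbital match should then pair C1 with C4 and O8 with C5. Bringing C5 up to C1 would place the chain against the acetyl group. The alternative would turn the small hydrogen on C4 toward the acetyl group and set the chain on C5 beside the oxygen. Both arguments were thought to point the same way. The forecaster expected that the transition state placing C5 at oxygen would be the lower one.

Unless something else is named, an energy here is an electronic energy at ωB97M-V/def2-TZVP on geometries from B3LYP-D3(BJ)/def2-SVP in the gas phase and a barrier is counted from the separated molecules. The blind forecast that the substituted carbon at oxygen path would have the lower barrier does not hold: the barrier in electronic energy above the separated molecules at ωB97M-V/def2-TZVP//B3LYP-D3(BJ)/def2-SVP in the gas phase on the substituted carbon at carbon path, 9.7 kcal/mol, and that on the substituted carbon at oxygen path, 9.2 kcal/mol, are about the same.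

At both transition states the reacting atoms form a ring of five atoms, and the acetyl group on C1 is s-trans: its oxygen lies on the side of its bond to C1 away from the double bond C1-N7. Bond orders are Wiberg bond orders in the IAO basis, at B3LYP-D3(BJ)/def2-SVP. How far have the new bonds come at each saddle point?

Along the route that joins C5 to C1, C1-C5 stands at 31% of its change in bond order at the transition state of the substituted carbon at carbon path, and O8-C4 stands at 35% of its change in bond order. Read side by side, at the transition state of the substituted carbon at carbon path, O8-C4 and C1-C5 are about equally far along. Along the route that joins C4 to C1, C1-C4 stands at 36% of its change in bond order at the transition state of the substituted carbon at oxygen path, and O8-C5 stands at 30% of its change in bond order. The transition state is early in both paths. The two paths are about the same in the mean share of their change in bond order that the two forming bonds have made and the synchronicity, all at the transition state.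

Now the two barriers from their common zero. Set against each other, the barrier in electronic energy above the separated molecules at ωB97M-V/def2-TZVP//B3LYP-D3(BJ)/def2-SVP in the gas phase of the substituted carbon at oxygen path and that of the substituted carbon at carbon path lie 0.5 kcal/mol apart, which counts as about the same. The substituted carbon at oxygen path and the substituted carbon at carbon path lie too close to name a winner. As for the two ring products, the reaction energy in electronic energy between the separate, relaxed molecules of the two sides at ωB97M-V/def2-TZVP//B3LYP-D3(BJ)/def2-SVP in the gas phase on the substituted carbon at carbon path, -52.0 kcal/mol, and that on the substituted carbon at oxygen path, -52.7 kcal/mol, are about the same. For the saddle points once more, the barrier in electronic energy above the separated molecules at B3LYP-D3(BJ)/def2-SVP in the gas phase on the substituted carbon at carbon path, 4.0 kcal/mol, and that on the substituted carbon at oxygen path, 4.2 kcal/mol, are about the same.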